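`COC(=O)C[C:3](=[O:5])[CH2:8][SiH:7](C)C>>COC(=O)C[C:3]([O:5][SiH:7](C)C)=[CH2:8]`

`C[SiH:7](C)[CH2:8][CH:3]=[O:5]>>C[SiH:7](C)[O:5][CH:3]=[CH2:8]`

As drawn, from left to right, either reaction is a 1,3-shift of a silyl group from carbon to oxygen.

The single change between the two structures is the group on C3: the (methoxycarbonyl)methyl member carries there a methylene unit joined to a methyl ester, and the hydrogen member carries a hydrogen atom. The reactant of the (methoxycarbonyl)methyl member is thus a ketone at C3 with an ester group in its chain, and the reactant of the hydrogen member is an aldehyde. In each reactant, C3 is double-bonded to O5 and singly bonded to C8, a methylene carbon that links C3 to Si7. Si7 bears two methyl groups and one hydrogen atom. In both reactions, Si7-O5 forms and Si7-C8 breaks. C3-O5 drops to a single bond, and C8-C3 rises to a double bond. The changed group is bonded to C3, where no bond forms or breaks as drawn, and C3 stands next to O5 and C8, which do gain or lose a bond. The ester group of the (methoxycarbonyl)methyl member lies beyond the methylene unit and stays as drawn. Each product is a silyl enol ether with a terminal methylene at C8 and the dimethylsilyl group on O5; the product of the (methoxycarbonyl)methyl member keeps its methyl ester.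

The two barriers have one kind of zero: the reactant at its lowest located minimum; which barrier is the lower is said only for gaps over 1.0 kcal/mol; the geometries come from B3LYP-D3(BJ)/def2-SVP for both levels; electronic energy and the gas phase hold for every barrier here.

At B3LYP/def2-SVP the calculation gives 33.8 kcal/mol for the (methoxycarbonyl)methyl member and 35.3 kcal/mol for the hydrogen member: the two lie 1.5 kcal/mol apart, and the (methoxycarbonyl)methyl member has the lower barrier.

At B3LYP-D3(BJ)/def2-SVP one finds a barrier of 34.6 kcal/mol for the (methoxycarbonyl)methyl member and of 35.0 kcal/mol for the hydrogen member: the two lie 0.4 kcal/mol apart, too close to call.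

The barriers move by +0.8 kcal/mol for the (methoxycarbonyl)methyl member and by -0.3 kcal/mol for the hydrogen member between B3LYP/def2-SVP and B3LYP-D3(BJ)/def2-SVP: the gap (the hydrogen member's barrier less the (methoxycarbonyl)methyl member's) goes from +1.5 kcal/mol to +0.4 kcal/mol and so moves by 1.1 kcal/mol.

Over 196 counted pairs, made of 185 reactions of this class, a single barrier moves by a median of 0.7 kcal/mol, the gap of a pair by a median of 0.5 kcal/mol, signs left aside; eight of ten gaps keep within 1.2 kcal/mol; counted over the 139 pairs whose gap is called at B3LYP/def2-SVP: the same order at B3LYP-D3(BJ)/def2-SVP in 109, the other order in 2, too close to call in 28; this pair is among those counted.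

With a further pair of the class in view, the gap at B3LYP-D3(BJ)/def2-SVP is usually found within 1.2 kcal/mol of the gap at B3LYP/def2-SVP; a single barrier moves further, though by less than twice as much: 0.7 kcal/mol in the median against 0.5 kcal/mol; these numbers are on the change of level alone, not on how true either level is.

The gap of this pair moves by 1.1 kcal/mol, which lies within the 1.2 kcal/mol of eight in ten; and the order that is called at B3LYP/def2-SVP cannot be called at B3LYP-D3(BJ)/def2-SVP.

How often such an estimate holds was counted on some computed cases of the class; for further cases it may hold less often.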